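Here is my step, `CC[N:3]=[N+:9]=[N-:5].CC(C)N(C)[C:1]#[N:2]>>CC[n:3]1[n:9][n:5][n:2][c:1]1N(C)C(C)C`: N3-C1 and N5-N2 have to form, and nothing is drawn as breaking. The step drawn here, read from left to right, is a 1,3-dipolar cycloaddition of an organic azide to a cyano group. Partner A is `CC[N:3]=[N+:9]=[N-:5]`, which bears N3, N5 and N9, and partner B is `CC(C)N(C)[C:1]#[N:2]`, which bears C1 and N2.

I read the atoms one by one. N3 carries the ethyl group, N9 is the central nitrogen, and N5 is the bare end of that chain. C1 carries the nitrogen with the methyl and isopropyl groups, and N2 is bare. The new ring holds five atoms: N3, N9, N5, N2 and C1.

The open questions come next. Do both new bonds grow along one stretch of the path? How long are they at the transition state? Which pair of frontier orbitals has the smaller gap? What does it cost to bend each partner into shape? I take them in turn.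

I go to the transition state, where the calculation has a single imaginary frequency of 467i cm-1. The optimised structure shows N3-C1 at 1.95 Å and N5-N2 at 2.14 Å at the transition state. For the end of the path I write down an N3-C1 distance of 1.36 Å at the product end of the path and an N5-N2 distance of 1.35 Å.

Now the bond orders. Bond orders are Wiberg bond orders in the IAO basis and charges are IAO charges, at B3LYP-D3(BJ)/def2-SVP. The new bonds stand at an N3-C1 bond order of 0.39 at the transition state and an N5-N2 bond order of 0.34. How far has each one come? N3-C1 has covered 32% of the way to its product bond order, and N5-N2 has covered 26% of the way to its product bond order. On average the two forming bonds stand at 29% of their change in bond order. This is an early transition state, and along the path the bonds change in one stage.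

The drawing puts multiple bonds at N3-N9, N9-N5 and C1-N2. At the transition state I read an N3-N9 bond order of 1.36 at the transition state, an N9-N5 bond order of 2.17 and a C1-N2 bond order of 2.35.

Next, the electrons. The calculation finds that the gap from the HOMO of partner B to the LUMO of partner A at B3LYP-D3(BJ)/def2-SVP, 5.8 eV, is smaller than the gap from the HOMO of partner A to the LUMO of partner B at B3LYP-D3(BJ)/def2-SVP, 7.9 eV. I check the two bare nitrogens that meet. N5 goes from a charge of -0.17 e on N5 at the reactant end of the path to a charge of -0.07 e on N5 at the transition state. N2 goes from a charge of -0.33 e on N2 at the reactant end of the path to a charge of -0.36 e on N2 at the transition state.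

Now I need energies. Energies are given in electronic energy at ωB97M-V/def2-TZVP//B3LYP-D3(BJ)/def2-SVP in the gas phase and a barrier is counted from the complex of the two partners, unless something else is named. What does the bending cost? In the calculation, the electronic distortion energy of partner B at B3LYP-D3(BJ)/def2-SVP in the gas phase, 12.8 kcal/mol, is smaller than that of partner A, 23.7 kcal/mol. What do the bent partners get back from each other? I write down an electronic interaction energy of -16.2 kcal/mol between the two distorted partners at the transition state at B3LYP-D3(BJ)/def2-SVP in the gas phase.

How high is the climb? The computed answer is a barrier of 29.6 kcal/mol above the complex of the two partners, in electronic energy at ωB97M-V/def2-TZVP//B3LYP-D3(BJ)/def2-SVP in the gas phase. Where does the step end? The computed path closes with a reaction energy that comes to -29.6 kcal/mol between the minima at the two ends of the path, in electronic energy at ωB97M-V/def2-TZVP//B3LYP-D3(BJ)/def2-SVP in the gas phase.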